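Seeing the two structures, the forecaster thought of the oxygen end of the three-atom unit as the nucleophilic end. It reasoned that the ring carbon two positions from the carbonyl group should be the site most depleted by conjugation. The oxygen-carbon bond was therefore expected to run ahead of the carbon-carbon bond at the saddle point. The forecaster judged that the fluorine-bearing carbon should be the less electrophilic one, so that the bond to it would still be the longer of the two.

On the height of the barrier, the forecaster reasoned that the three-atom unit should be highly reactive and that the addition should release much energy. It concluded that the barrier would be low and that the saddle point should come early, with both new bonds expected to be short of their final lengths.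

Who is who comes next: partner A is `[CH2:3]=[O+:5][O-:4]`, which bears C3, O4 and O5, and partner B is `O=C1CCC[CH:8]=[C:9]1F`, which bears C8 and C9. As drawn, C3-C9 forms and O4-C8 forms, and a five-membered ring with two neighbouring oxygen atoms is closed onto the six-membered ketone ring. The shape of the transition state is endo.

How long is the carbon-carbon contact at the saddle point? The optimised structure has C3-C9 at 2.43 Å at the transition state, against C3-C9 at 1.55 Å at the product end of the path. The blind forecast of 2.50 Å for C3-C9 at the transition state came out 0.07 Å too long, which counts as a hit.

And the oxygen-carbon contact? Here the geometry shows O4-C8 at 2.24 Å, and the same pair of atoms ends as O4-C8 at 1.43 Å at the product end of the path. On this distance, the blind forecast of 2.05 Å for O4-C8 at the transition state came out 0.19 Å too short.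

How far have the two bonds come? One convention is needed: by bond order is meant the Wiberg bond order in the IAO basis, by charge the IAO charge, at B3LYP-D3(BJ)/def2-SVP. Bond by bond, C3-C9 has made 18% of its change in bond order at the transition state, and O4-C8 has made 22% of its change in bond order. Across the pair, the two forming bonds have made 20% of their change in bond order on average. As for the place of the saddle point on the path, the blind forecast that the transition state would be early holds: the saddle point is early.

What does it cost each molecule to reach that geometry? For the energies, the level is ωB97M-V/def2-TZVP//B3LYP-D3(BJ)/def2-SVP in the gas phase and the energies are given in electronic energy, unless something else is named; a barrier is counted from the complex of the two partners. In the calculation, the electronic distortion energy of partner A at B3LYP-D3(BJ)/def2-SVP in the gas phase, 3.7 kcal/mol, and that of partner B, 3.1 kcal/mol, are about the same. Set against this cost is an electronic interaction energy of -15.7 kcal/mol between the two distorted partners at the transition state at B3LYP-D3(BJ)/def2-SVP in the gas phase.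

Where does the path end? The ring closure comes with a -57.8 kcal/mol reaction energy in electronic energy between the minima at the two ends of the path at ωB97M-V/def2-TZVP//B3LYP-D3(BJ)/def2-SVP in the gas phase.

How high is the climb, finally? The calculation finds a barrier in electronic energy above the complex of the two partners at ωB97M-V/def2-TZVP//B3LYP-D3(BJ)/def2-SVP in the gas phase that comes to 3.5 kcal/mol. The blind forecast of 7.0 kcal/mol for the barrier in electronic energy above the complex of the two partners at ωB97M-V/def2-TZVP//B3LYP-D3(BJ)/def2-SVP in the gas phase came out 3.5 kcal/mol too high.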